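Three bonds are at stake in `CC(=O)O[CH2:7][C:3]1([N+:9](=[O:2])[O-:8])CCCC1>>CC(=O)O[CH:7]=[C:3]1CCCC1.[N:9](=[O:2])[OH:8]`: H7-O8, H7-C7 and C3-N9.

The step drawn here, read from left to right, is a five-centre loss of nitrous acid from a nitroalkane.

What is the molecule on the left? It is an acetate ester whose alkoxy oxygen is bonded to C7. Besides that oxygen, C7 carries two hydrogens, H7 among them, and a bond to C3. The molecule holds a five-membered carbon ring. C3 is a member of that ring, and its four bonds go to two ring carbons, to C7 and to N9. N9 is the nitrogen of the nitro group: it bears a formal positive charge, a double bond to O2 and a single bond to O8, which bears a formal negative charge.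

Which bonds change? H7 passes from C7 to O8: H7-O8 forms and H7-C7 breaks. C3-N9 breaks as well, and C7-C3 rises to a double bond.

What stands on the right? Two molecules. One is an acetate ester whose alkoxy oxygen is bonded to C7; C7 now carries one hydrogen and is double-bonded to the ring atom C3. The other is nitrous acid, in which N9 and O8 carry no formal charge, N9 has a double bond to O2 and a single bond to O8, and O8 holds the former H7.

Electronic energies in the gas phase are used throughout; reaction energies are differences between the separate, relaxed molecules of the two sides; the geometries come from B3LYP-D3(BJ)/def2-SVP and stay the same at both levels.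

At B3LYP/def2-SVP this step's reaction energy is 18.6 kcal/mol; at B3LYP-D3(BJ)/def2-SVP it is 25.6 kcal/mol: a shift of +7.0 kcal/mol.

Among the 94 steps counted for this class, the median shift is +5.4 kcal/mol, with eight of ten between +4.0 kcal/mol and +7.0 kcal/mol; this step, not one of those counted, lies at the upper end of that span.

As to a further step of the class, its reaction energy at B3LYP/def2-SVP plus 5.4 kcal/mol stands for the one at B3LYP-D3(BJ)/def2-SVP, give or take 1.6 kcal/mol, that span's farthest reach from its median; it is the shift's spread that the margin measures: how near either level comes to the true value is another matter.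

This step by the rule: 18.6 kcal/mol plus 5.4 kcal/mol comes to 24.0 kcal/mol, where B3LYP-D3(BJ)/def2-SVP gives 25.6 kcal/mol; the difference, 1.6 kcal/mol, is inside the margin; taken over unchanged, the value at B3LYP/def2-SVP would lie 7.0 kcal/mol from the one at B3LYP-D3(BJ)/def2-SVP.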